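Which bonds change when this carbodiimide meets this carboxylic acid, and which atoms carry the change?

Begin with what is drawn at the reacting atoms: `CN=[C:8]=[N:7]Cc1ccccc1.[O:1]=[CH:2][OH:9]>>C/N=[C:8](/[NH:7]Cc1ccccc1)[O:1][CH:2]=[O:9]`.

As drawn, from left to right, this step is an addition of a carboxylic acid to a carbodiimide over a ring of six, giving the O-acylisourea.

On the left stand two molecules. One is `CN=[C:8]=[N:7]Cc1ccccc1`, the carbodiimide: C8 is its central carbon, N7 carries a benzyl group, and the other nitrogen carries a methyl group. The partner is `[O:1]=[CH:2][OH:9]`, formic acid, where a hydrogen sits on C2, O1 is the carbonyl oxygen, and O9 is the hydroxyl oxygen with H9 on it. On the right stands one molecule, `C/N=[C:8](/[NH:7]Cc1ccccc1)[O:1][CH:2]=[O:9]`, the O-acylisourea, with a formyl group on O1.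

Two bonds are new on the product side. C8-O1 forms, joining the acid's carbonyl oxygen to the central carbon of the carbodiimide. N7-H9 forms, placing the acid's hydroxyl hydrogen on the nitrogen that bears the benzyl group. One bond is gone: O9-H9 breaks. Within the acid's part, O1-C2 drops to a single bond and C2-O9 rises to a double bond, and O9 is the carbonyl oxygen of the formyl group on the product side. N7-C8 drops to a single bond.

A reaction energy here is the product side's energy less the reactant side's, taken between the separate, relaxed molecules of the two sides; throughout this class two molecules become one; the level is B3LYP-D3(BJ)/def2-SVP in the gas phase, for geometries and harmonic frequencies too; each species counts as an ideal gas at 1 atm, 298.15 K; what is called the entropy term is minus the temperature times the change of entropy: plus where entropy is lost, minus where it is gained.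

This step's reaction energy: -21.2 kcal/mol in electronic energy, -5.1 kcal/mol in free energy; the correction is +16.1 kcal/mol.

The entropy term, taken alone, is +13.9 kcal/mol: joining two molecules into one turns translation and rotation into vibration; beside the entropy term stands +2.2 kcal/mol of zero-point energy and thermal enthalpy.

Leaving the class aside and counting all 30,148 computed steps in which two molecules become one, none larger than 28 non-hydrogen atoms, the median correction is +18.1 kcal/mol, four in five from +16.0 kcal/mol to +19.8 kcal/mol; without a class to go by, the rule by the count of molecules gives the estimate: the electronic reaction energy plus 18.1 kcal/mol, with a margin of 2.1 kcal/mol. That margin comes from the classes counted, most of them cycloadditions, and does not hold for every class: many steps that join two molecules add only about 15 kcal/mol.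

Counting this class alone, 71 steps give a median correction of +15.3 kcal/mol, four in five between +14.6 kcal/mol and +16.4 kcal/mol; this step's own correction lies inside that range.

On a further step of the class the estimate of the reaction energy in free energy is its electronic reaction energy plus 15.3 kcal/mol, with a margin of 1.1 kcal/mol (that range's widest reach from the median: at least four in five of the counted corrections are inside that margin); neither margin says how accurate a reaction energy is at this level: each measures the spread of the correction.

This step by the count of molecules: -3.1 kcal/mol, against -5.1 kcal/mol from the calculation, a gap of 2.0 kcal/mol, inside the count's margin of 2.1 kcal/mol.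

With the class known, -21.2 kcal/mol plus 15.3 kcal/mol comes to -5.9 kcal/mol, which leaves 0.8 kcal/mol to the computed -5.1 kcal/mol, inside the class's margin of 1.1 kcal/mol; here the class's rule comes nearer.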